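On seeing these two molecules, the forecaster thought at once of the trifluoroacetyl group on the anionic nitrogen. Here is the step on the board: `C[N+:8](=[CH2:4])[N-:2]C(=O)C(F)(F)F.FC(F)[C:1]#[CH:9]>>C[N:8]1[CH2:4][C:1](C(F)F)=[CH:9][N:2]1C(=O)C(F)(F)F`. The step drawn here, read from left to right, is a 1,3-dipolar cycloaddition of an azomethine imine to an alkyne. Partner A is `[CH2:4]=[N+:8](C)[N-:2]C(=O)C(F)(F)F`, which bears N2, C4 and N8, and partner B is `[CH:9]#[C:1]C(F)F`, which bears C1 and C9.

Read the labels with care, because you will need them. C4 is the methylene end of partner A and is doubly bonded to N8, which carries a methyl group. N2 carries the trifluoroacetyl group and a formal negative charge, while N8 carries a formal positive charge. In partner B, C1 carries the difluoromethyl group and C9 carries a hydrogen. Which bonds must change? Two new bonds form, C4-C1 and N2-C9. C4-N8 drops to a single bond, and the triple bond C1-C9 becomes a double bond. Count the atoms of the product and you find a five-membered ring.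

What did the forecaster make of that group on the nitrogen? The forecaster reasoned that it would drain electron density from N2 and that N2 would be a much weaker nucleophile. It reasoned, mistakenly, that C4 would then carry the larger frontier coefficient, which in the highest filled orbital of an azomethine imine lies on the end nitrogen, and from that premise it expected C4 to carry the more advanced bond. And the alkyne? The forecaster argued that the difluoromethyl group would lower the empty orbital of the triple bond. It concluded that the electronic match it had assumed between C4 and the alkyne would make C4-C1 the leading bond. It expected N2-C9 to lag and to stay the longer of the two at the saddle point.

How high a barrier did that suggest? The forecaster judged azomethine imines to be reactive dipoles with a small gap between the two orbital channels. It inferred a figure for the barrier from that gap and from the activated alkyne, counted from the preformed complex of the two partners. Where on the path should the saddle point sit? The forecaster pictured both forming bonds as still long and the triple bond as only slightly bent, and it concluded that the transition state would be early. You now have your list of items to check: two lengths, a barrier and the place of the saddle point on the path.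

Turn to the calculation and start with the shape of the path. The path has a single stage. How long are the forming bonds at the saddle point? The optimised structure has C4-C1 measuring 2.22 Å at the transition state. The forecast of 2.20 Å for C4-C1 came out 0.02 Å too short, which counts as a hit. On the nitrogen side, the structure shows N2-C9 measuring 2.28 Å. The forecast of 2.50 Å for N2-C9 came out 0.22 Å too long. Where do these two bonds end up? The finished ring carries C4-C1 measuring 1.51 Å at the product end of the path and N2-C9 measuring 1.40 Å.

Now turn to the energy: here the level is ωB97M-V/def2-TZVP//B3LYP-D3(BJ)/def2-SVP in the gas phase, energies are told in electronic energy and a barrier is measured from the complex of the two partners, save where something else is named. How high is the climb? For this step the calculation gives a barrier that comes to 11.8 kcal/mol in electronic energy above the complex of the two partners at ωB97M-V/def2-TZVP//B3LYP-D3(BJ)/def2-SVP in the gas phase. The blind forecast of 12.0 kcal/mol for the barrier in electronic energy above the complex of the two partners at ωB97M-V/def2-TZVP//B3LYP-D3(BJ)/def2-SVP in the gas phase came out 0.2 kcal/mol too high, which counts as a hit. What does each partner pay to reach its shape at the saddle point? The electronic distortion energy of partner A at B3LYP-D3(BJ)/def2-SVP in the gas phase, 12.9 kcal/mol, is larger than that of partner B, 7.3 kcal/mol. On the other side of the ledger stands an electronic interaction energy of -18.7 kcal/mol between the two distorted partners at the transition state at B3LYP-D3(BJ)/def2-SVP in the gas phase. And what separates the two ends of the path? Here you have a reaction energy of -59.4 kcal/mol in electronic energy between the minima at the two ends of the path at ωB97M-V/def2-TZVP//B3LYP-D3(BJ)/def2-SVP in the gas phase.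

One question remains: how far have the bonds come at the saddle point? The bond orders are of Wiberg's kind, in the IAO basis and the charges are IAO charges, at B3LYP-D3(BJ)/def2-SVP. The forming bonds show C4-C1 with a bond order of 0.29 at the transition state and N2-C9 with a bond order of 0.25. The multiple bonds of the two partners carry C4-N8 with a bond order of 1.45 and C1-C9 with a bond order of 2.52. The two forming bonds have made 25% of their change in bond order on average. And where on the path does that put the saddle point? The blind forecast that the transition state would be early holds: the saddle point is early.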